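`C[S:8]Cc1cc(F)cc(F)c1.C=C[CH2:1][Cl:6]`

The sulfur atom S8 of `CSCc1cc(F)cc(F)c1` carries a methyl group and a benzyl group, and the ring of that benzyl group bears two fluorine atoms, both meta to the ring position that holds the methylene group. In `C=C[CH2:1][Cl:6]` the methylene carbon C1 carries the chlorine atom Cl6 and a vinyl group. Both molecules are neutral as drawn. In labelled form the reaction is `C[S:8]Cc1cc(F)cc(F)c1.C=C[CH2:1][Cl:6]>>C=C[CH2:1][S@+:8](C)Cc1cc(F)cc(F)c1.[Cl-:6]`. The step drawn here, read from left to right, is a bimolecular alkylation of a sulfide by an alkyl halide to a sulfonium salt. The right side shows a sulfur with three carbon groups and a positive formal charge, beside a free chloride anion. The S8-C1 bond forms and the C1-Cl6 bond breaks.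

From the structures one would expect S8 to attack C1 with a lone pair from the side opposite Cl6. The forecaster reasoned that the two fluorine atoms should draw electron density away from sulfur and leave it slightly less nucleophilic. The forecaster argued that the double bond next to C1 should ease the attack through overlap with the forming and breaking bonds. Chloride was thought to be a decent leaving group in a polar medium. The forecaster expected the double bond to pull the barrier down somewhat and the fluorinated benzyl group to push it up slightly. The forecaster reasoned that the products should lie above the reactants because the stabilization of the ions by the dielectric would not fully compensate for the lost carbon-chlorine bond and the cost of separating charge.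

How high is the saddle point? For the numbers that follow, the level is ωB97M-V/def2-TZVP//B3LYP-D3(BJ)/ma-def2-SVP (with p functions on hydrogen) in a conductor-like polarizable continuum model of acetonitrile and the energies are given in electronic energy, unless something else is named; a barrier is counted from the separated molecules; the geometries were optimised in that medium too. The calculation finds a barrier of 20.2 kcal/mol in electronic energy above the separated molecules at ωB97M-V/def2-TZVP//B3LYP-D3(BJ)/ma-def2-SVP (with p functions on hydrogen) in a conductor-like polarizable continuum model of acetonitrile. The blind forecast of 22.0 kcal/mol for the barrier in electronic energy above the separated molecules at ωB97M-V/def2-TZVP//B3LYP-D3(BJ)/ma-def2-SVP (with p functions on hydrogen) in a conductor-like polarizable continuum model of acetonitrile was 1.8 kcal/mol too high, which counts as a hit.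

That number is a bare electronic energy, and the other kinds of energy can now be taken in turn. For the zero-point term, going from electronic energy to electronic energy with zero-point energy at B3LYP-D3(BJ)/ma-def2-SVP (with p functions on hydrogen) in a conductor-like polarizable continuum model of acetonitrile moves the barrier, counted from the separated molecules, by 0.2 kcal/mol, which counts as about the same. Enthalpy comes next, with a barrier of 20.7 kcal/mol in enthalpy above the separated molecules at ωB97M-V/def2-TZVP//B3LYP-D3(BJ)/ma-def2-SVP (with p functions on hydrogen) in a conductor-like polarizable continuum model of acetonitrile. For the harmonic free energy, going from electronic energy to free energy (harmonic, 1 atm) at B3LYP-D3(BJ)/ma-def2-SVP (with p functions on hydrogen) in a conductor-like polarizable continuum model of acetonitrile raises the barrier, counted from the separated molecules, by 11.3 kcal/mol. This places the step at a barrier of 31.5 kcal/mol in free energy (harmonic, 1 atm) above the separated molecules at ωB97M-V/def2-TZVP//B3LYP-D3(BJ)/ma-def2-SVP (with p functions on hydrogen) in a conductor-like polarizable continuum model of acetonitrile. The low modes enter next, and the calculation has a barrier of 33.1 kcal/mol in free energy (low modes after Grimme, 1 atm) above the separated molecules at ωB97M-V/def2-TZVP//B3LYP-D3(BJ)/ma-def2-SVP (with p functions on hydrogen) in a conductor-like polarizable continuum model of acetonitrile. A standard state is the reference concentration or pressure of a dissolved species at which its free energy is quoted. At the molar reference the step shows a barrier of 29.6 kcal/mol in free energy (harmonic, 1 M) above the separated molecules at ωB97M-V/def2-TZVP//B3LYP-D3(BJ)/ma-def2-SVP (with p functions on hydrogen) in a conductor-like polarizable continuum model of acetonitrile. The low-mode treatment at that reference gives a barrier of 31.2 kcal/mol in free energy (low modes after Grimme, 1 M) above the separated molecules at ωB97M-V/def2-TZVP//B3LYP-D3(BJ)/ma-def2-SVP (with p functions on hydrogen) in a conductor-like polarizable continuum model of acetonitrile.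

All of these numbers stand on the separated molecules as zero. The two partners can also form a complex, and that minimum at the reactant end of the path offers a second zero. On that zero the step has a barrier of 25.2 kcal/mol in electronic energy above the complex of the two partners at ωB97M-V/def2-TZVP//B3LYP-D3(BJ)/ma-def2-SVP (with p functions on hydrogen) in a conductor-like polarizable continuum model of acetonitrile. The same zero yields a barrier of 26.2 kcal/mol in free energy (harmonic, 1 M) above the complex of the two partners at ωB97M-V/def2-TZVP//B3LYP-D3(BJ)/ma-def2-SVP (with p functions on hydrogen) in a conductor-like polarizable continuum model of acetonitrile.

What remains is where the step leads. The step has a reaction energy of 1.0 kcal/mol in electronic energy between the separate, relaxed molecules of the two sides at ωB97M-V/def2-TZVP//B3LYP-D3(BJ)/ma-def2-SVP (with p functions on hydrogen) in a conductor-like polarizable continuum model of acetonitrile. The blind forecast of 8.0 kcal/mol for the reaction energy in electronic energy between the separate, relaxed molecules of the two sides at ωB97M-V/def2-TZVP//B3LYP-D3(BJ)/ma-def2-SVP (with p functions on hydrogen) in a conductor-like polarizable continuum model of acetonitrile was 7.0 kcal/mol too high. The path shows a reaction energy of -0.9 kcal/mol in electronic energy between the minima at the two ends of the path at ωB97M-V/def2-TZVP//B3LYP-D3(BJ)/ma-def2-SVP (with p functions on hydrogen) in a conductor-like polarizable continuum model of acetonitrile. The same path has a reaction energy of -4.8 kcal/mol in electronic energy between the minima at the two ends of the path at B3LYP-D3(BJ)/ma-def2-SVP (with p functions on hydrogen) in a conductor-like polarizable continuum model of acetonitrile.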